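`COc1ccccc1[S@:8](=O)[O:6][CH2:3][C:7](C)=[CH2:1]`

In the reactant, S8 carries a benzene ring with a methoxy group on the carbon next to the point of attachment, an unlabelled doubly bonded oxygen, and O6 through a single bond; as drawn, S8 is a stereocentre. O6 is bonded to C3, a methylene carbon, and C3 is joined to C7, which bears a methyl group and is doubly bonded to the methylene end C1: `COc1ccccc1[S@:8](=O)[O:6][CH2:3][C:7](C)=[CH2:1]>>COc1ccccc1[S:8](=O)([CH2:1][C:7](C)=[CH2:3])=[O:6]`. As drawn, from left to right, this step is a [2,3] rearrangement of an allyl sulfinate to an allyl sulfone. The allyl unit consists of the three carbon atoms C3, C7 and C1, and the oxygen sits on C3. The new bond is C1-S8, between sulfur and the alkene's methylene end, and the C3-O6 bond breaks in the same step. Sulfur thus ends up on the end of the allyl unit opposite the one that held O6. C1-C7 drops to a single bond, C7-C3 rises to a double bond, and O6-S8 rises to a double bond. At the saddle point the reacting atoms C1, C7, C3, O6 and S8 form a ring of five atoms. In the product, S8 bears two doubly bonded oxygen atoms and the methylene carbon C1, and C3 is the methylene end of the new alkene. With its two oxygen atoms drawn alike, S8 is no stereocentre in the product. On geometries from B3LYP-D3(BJ)/def2-SVP throughout: electronic energies in the gas phase, with barriers from the reactant at its lowest located minimum. Between B3LYP/def2-SVP and B3LYP-D3(BJ)/def2-SVP this step's barrier moves by +0.3 kcal/mol: from 38.4 kcal/mol to 38.7 kcal/mol. The median move among 98 steps of its class computed alike is -1.2 kcal/mol; the middle eight tenths reach from -2.2 kcal/mol to +0.3 kcal/mol: this step lies at the upper edge of that span. The median move of the class, -1.2 kcal/mol, falls short of the allowance in size, so the allowance weighs more; what carries over to a next step computed alike is the barrier at B3LYP/def2-SVP plus the class's median, with an allowance of 1.5 kcal/mol, as an estimate of the barrier at B3LYP-D3(BJ)/def2-SVP: the sum lay that near in eight of ten or more of the steps counted. Left as it stands, this step's 38.4 kcal/mol at B3LYP/def2-SVP lies 0.3 kcal/mol from its barrier at B3LYP-D3(BJ)/def2-SVP; the class's median added gives a sum of 37.2 kcal/mol, 1.5 kcal/mol away: within the allowance; for this one step adding the median widens the miss. This step does not belong to the 98 steps counted.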